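`C[Si:2](C)(C)[C:4](c1ccc(C#N)cc1)=[O:7]`

Begin at the reactant end of the path, before any bond has started to change, and read the drawing. Si2 carries three methyl groups and is bonded to C4. C4 is the carbonyl carbon: it holds O7 by a double bond and is joined to a benzene ring, which has a cyano group at the para position. The whole change is written as `C[Si:2](C)(C)[C:4](c1ccc(C#N)cc1)=[O:7]>>C[Si:2](C)(C)[O:7][C:4]c1ccc(C#N)cc1`. As drawn, from left to right, this step is a 1,2-shift of silicon from carbon to oxygen in an acylsilane.

Now count the bonds around the three reacting atoms. On the left, Si2 has four bonds, three to methyl carbons and one to C4. On the right it still has four, three to methyl carbons and one to O7. O7 goes from a double bond to C4 alone to two single bonds, one to C4 and one to Si2. C4 starts with three neighbours, Si2, O7 and the ring carbon, and is left with two, O7 and the ring carbon. So Si2-O7 forms, Si2-C4 breaks, and C4-O7 drops to a single bond. The ring and the cyano group are drawn alike on both sides.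

To follow silicon across, two conventions are needed. Unless something else is named, an energy here is an electronic energy at B3LYP-D3(BJ)/def2-SVP in the gas phase, and a barrier is counted from the minimum at the reactant end of the path. By bond order is meant the Wiberg bond order in the IAO basis, by charge the IAO charge.

How far does Si2 stand from O7 at a point on the climb, and what bond order does Si2-C4 have there? At 26% of the stretch of the path in which the bonds change the electronic energy at B3LYP-D3(BJ)/def2-SVP in the gas phase is 35.7 kcal/mol above the minimum at the reactant end of the path, with Si2-O7 at 1.95 Å (bond order 0.33), Si2-C4 at 2.01 Å (0.56).

Where on the way does the transition state lie? The transition state lies at 33% of the stretch of the path in which the bonds change.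

How high does silicon have to climb to get there? The calculation gives a barrier of 36.0 kcal/mol in electronic energy above the minimum at the reactant end of the path at B3LYP-D3(BJ)/def2-SVP in the gas phase, with a barrier of 29.3 kcal/mol in electronic energy above the minimum at the reactant end of the path at ωB97M-V/def2-TZVP//B3LYP-D3(BJ)/def2-SVP in the gas phase standing beside it.

How far have the bond changes come at that transition state, taken over the path as a whole? Judged by how far the bond changes have come at the transition state, 51% on average (under 40% early, over 60% late), the transition state is central; the per cent of the stretch says where it lies on the way, which is another measure. The path runs in one stage.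

And where do Si2, O7 and C4 stand past the transition state? At 99% of the stretch of the path in which the bonds change the electronic energy at B3LYP-D3(BJ)/def2-SVP in the gas phase is 30.2 kcal/mol above the minimum at the reactant end of the path, with Si2-O7 at 1.77 Å (bond order 0.61), Si2-C4 at 2.47 Å (0.08).

At 99% of that stretch the path is not yet at its end: the energy there lies 2.1 kcal/mol above the minimum at the product end of the path. The step carries a 28.1 kcal/mol reaction energy in electronic energy between the minima at the two ends of the path at B3LYP-D3(BJ)/def2-SVP in the gas phase.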